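The forecaster in this case could see the structures of the two ends of the step and the list of bonds that change, and it could see none of the numbers of the calculation. The step as drawn is `O=[C:3]1[CH:2]=[CH:6][C@:9]1(F)C(F)F>>O=[C:3]=[CH:2]/[CH:6]=[C:9](\F)C(F)F`. The reactant holds a four-membered ring. Within that ring, C3 carries the carbonyl oxygen, C2 and C6 are joined by the ring double bond, and C9 carries a fluorine and a difluoromethyl group. The product is an open chain, with the oxygen on C3 at one end and the same two substituents on C9 at the other. Reading from one side to the other, C3-C9 breaks, C3-C2 rises to a double bond, C6-C9 rises to a double bond, and C2-C6 drops to a single bond. As drawn, from left to right, this step is an electrocyclic ring opening of a cyclobutenone to a vinylketene.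

All of that can be read from the drawing. The drawing does not give the height of the barrier, the length of the breaking bond at the transition state, or the position of that transition state between the two ends. These were the three things left to estimate.

The forecaster began with the carbonyl group. The forecaster reasoned that the carbonyl would make the opening easier than in the same ring without it, since the ketene taking shape should be a well-stabilized unit. It then turned to C9 and inferred from the product geometry that the fluorine would turn inward toward the ketene while the difluoromethyl group would turn outward. The forecaster thought that an inward-turning fluorine would push the barrier up, because its filled orbitals should repel the breaking bond. The outward turn of the difluoromethyl group was thought to bring no electronic compensation. The forecaster expected a barrier above that of the unsubstituted ring, but it reasoned that ketene formation would keep the barrier in check. It pictured the transition state as a partly opened ring, with the cleavage of C3-C9 substantial but incomplete. From that picture it guessed a value for the C3-C9 distance. The forecaster judged the geometric change to lie midway between the closed ring and a planar ketene, and it concluded that the transition state would be central.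

The energies come next, and a convention is needed for them: the level is ωB97M-V/def2-TZVP//B3LYP-D3(BJ)/def2-SVP in the gas phase and the energies are given in electronic energy, unless something else is named; a barrier is counted from the reactant at its lowest located minimum. The two ends of the step are separated by a reaction energy in electronic energy between the separate, relaxed molecules of the two sides at ωB97M-V/def2-TZVP//B3LYP-D3(BJ)/def2-SVP in the gas phase that comes to -4.4 kcal/mol. The medium can be dealt with before the climb itself. For the polar continuum, going from the gas phase to the SMD (solvation model based on density) continuum model of acetonitrile at B3LYP-D3(BJ)/def2-SVP, in electronic energy, raises the barrier, counted from the reactant at its lowest located minimum, by 1.1 kcal/mol. For the nonpolar one, going from the gas phase to the SMD (solvation model based on density) continuum model of toluene at B3LYP-D3(BJ)/def2-SVP, in electronic energy, moves the barrier, counted from the reactant at its lowest located minimum, by 0.8 kcal/mol, which counts as about the same. As for the climb to the saddle point, keeping the structures of the saddle point and of the minima on both sides as B3LYP-D3(BJ)/def2-SVP gave them, the barrier in electronic energy above the reactant at its lowest located minimum in the gas phase is 33.4 kcal/mol at B3LYP-D3(BJ)/def2-SVP, 36.1 kcal/mol at M06-2X/def2-TZVP, 36.4 kcal/mol at PBE0-D3(BJ)/def2-SVP, 37.5 kcal/mol at ωB97X-D/6-311+G(d,p) and 36.9 kcal/mol at ωB97M-V/def2-TZVP. The blind forecast of 31.0 kcal/mol for the barrier in electronic energy above the reactant at its lowest located minimum at ωB97M-V/def2-TZVP//B3LYP-D3(BJ)/def2-SVP in the gas phase lies 5.9 kcal/mol under the calculated value.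

The geometry of the saddle point is the second question, and the breaking bond is the place to look. The optimised structures have C3-C9 at 1.58 Å at the reactant end of the path and C3-C9 at 2.14 Å at the transition state. The forecast of 2.12 Å for C3-C9 is 0.02 Å shorter than the calculated value and counts as a hit.

The third question concerns the electronic structure along the path, and two quantities serve it: by bond order is meant the Wiberg bond order in the IAO basis, by charge the IAO charge, at B3LYP-D3(BJ)/def2-SVP. The carbonyl carbon of the breaking bond has 0.36 e on C3 at the reactant end of the path and 0.41 e on C3 at the transition state. Its partner in that bond has 0.22 e on C9 at the reactant end of the path and 0.15 e on C9 at the transition state. Along the path the bonds change in one stage. The saddle point has C3-C9 with a bond order of 0.38 at the transition state, alongside C3-C2 with a bond order of 1.33. The remaining two bonds appear as C6-C9 with a bond order of 1.30 and C2-C6 with a bond order of 1.45. C3-C9 has covered 61% of the way to its product bond order. On the position of the saddle point between the two ends, the blind forecast that the transition state would be central does not hold: the transition state is late.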